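`C[S@:4](=[O:8])[S:3][CH2:5]c1ccccc1`

On S4 of `C[S@:4](=[O:8])[S:3][CH2:5]c1ccccc1>>C[S:4][OH:8].c1ccc([CH:5]=[S:3])cc1` sit a methyl group and the oxygen O8, and S4 is a stereocentre as drawn. On C5, the carbon next to S3, sit a phenyl ring, H5 and one further hydrogen.

The step drawn here, read from left to right, is a syn elimination of a thiosulfinate over five centres, giving a thiocarbonyl compound and a sulfenic acid.

What is the reactant `C[S@:4](=[O:8])[S:3][CH2:5]c1ccccc1`? It is a thiosulfinate: S4 carries O8 by a double bond and is joined by a single bond to S3, and S3 carries the benzyl group, whose methylene carbon is C5.

Which bonds change, and between which atoms? H5 passes from C5 to O8: H5-C5 breaks and H5-O8 forms. S3-S4 breaks. C5-S3 rises to a double bond, and S4-O8 drops to a single bond.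

What are the two products? The sulfenic acid `C[S:4][OH:8]` is the chain of the methyl group, S4, O8 and H5. The thiocarbonyl compound `[S:3]=[CH:5]c1ccccc1` has S3, the phenyl ring and one hydrogen on C5.

The structures are the gas-phase ones throughout, and a solvent model is laid on them in single-point calculations; as its zero a barrier has the reactant at its lowest located minimum; one level serves throughout, B3LYP-D3(BJ)/def2-SVP, and the energies are electronic.

This step's barrier stands at 15.1 kcal/mol in the gas phase and at 15.5 kcal/mol in a conductor-like polarizable continuum model of acetonitrile; the shift with the change of medium is +0.4 kcal/mol.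

With 89 steps of this class counted, the shifts centre on a median of +0.9 kcal/mol, with eight of ten inside +0.1 kcal/mol to +1.5 kcal/mol; this step, itself counted, lies within that span.

Where a further step of this class comes in, the barrier in the gas phase plus 0.9 kcal/mol serves as the estimate of the one in the conductor-like model of acetonitrile; the margin on that is 0.8 kcal/mol (so far does the span reach from its median); no error of a continuum model is in that margin, only the spread of the shift; the margin of this class is larger than half of its median shift (0.8 kcal/mol against 0.9 kcal/mol): in eight of ten counted steps the barrier shifts the same way, by +0.1 kcal/mol at one end and +1.5 kcal/mol at the other.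

For the step at hand, 15.1 kcal/mol plus 0.9 kcal/mol gives 16.0 kcal/mol; computed in the conductor-like model of acetonitrile, the barrier is 15.5 kcal/mol; the two lie 0.5 kcal/mol apart, inside the margin; without the 0.9 kcal/mol of the rule the gap is 0.4 kcal/mol, the smaller of the two: here the 0.9 kcal/mol takes the estimate further off. The def2-SVP basis is too small for the bonds of oxidised sulfur. B3LYP-D3(BJ)/def2-SVP puts this step's gas-phase barrier too low: on the same geometries ωB97M-V/def2-TZVP gives 25.9 kcal/mol.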